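`[H]/N=[C:4](/C)[O:2][CH2:1][CH3:8]`

Student: The same imidate ester can split off an aldehyde in two ways; what does each way ask of the bonds, and how high is each barrier?

Tutor: Begin with the bonds. In both channels C4-O2 breaks, and the C1-O2 bond rises to a double bond, so a carbonyl compound and an imine stand on the product side. The two channels differ in the group that C1 gives up to C4. The reactant is `[H]/N=[C:4](/C)[O:2][CH2:1][CH3:8]` in the labels of channel 2. There the methyl carbon C8 is the group in question: C1-C8 breaks and C8-C4 forms. Written out, channel 2 is `[H]/N=[C:4](/C)[O:2][CH2:1][CH3:8]>>[O:2]=[CH2:1].C[C:4](=N)[CH3:8]`, and its products are `[CH2:1]=[O:2]` and `C[C:4]([CH3:8])=N`. In channel 1 a hydrogen on C1 takes the place of the methyl group: C1-H1 breaks and C4-H1 forms. Channel 1 is `[H]/N=[C:4](/C)[O:2][CH2:1]C>>C[CH:1]=[O:2].[H]/N=[CH:4]/C`, and its products are `CC=O` and `[H]/N=C/C`.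

In each channel the reacting atoms form a ring of four atoms at the transition state: C1, O2, C4 and the group that changes its partner. That leaves three questions. How long are the changing bonds at each saddle point? Which of them has come further? How high is each barrier?

Take channel 2. The optimised saddle point has lengths of 2.23 Å for C8-C4 and 2.02 Å for C1-C8 and 2.10 Å for C4-O2 at the transition state of channel 2. For the two bonds to the methyl carbon, C8-C4 at the transition state of channel 2, 2.23 Å, is longer than C1-C8, 2.02 Å. A word on terms before asking how far the bonds have come: by bond order is meant the Wiberg bond order in the IAO basis, at B3LYP-D3(BJ)/def2-SVP on the data set's geometries. Among the three bonds, C4-O2 is further along than C1-C8 at the transition state of channel 2, and at the transition state of channel 2, C1-C8 is further along than C8-C4.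

Now channel 1. Its saddle point shows lengths of 1.47 Å for C4-H1 and 1.31 Å for C1-H1 and 2.00 Å for C4-O2 at the transition state of channel 1. The carbon-oxygen bond is again the one to ask about: C4-O2 is further along than C4-H1 at the transition state of channel 1, and at the transition state of channel 1, C1-H1 is less advanced than C4-O2.

Where does each saddle point stand between its two sides? In the calculation the transition state is central in both channels. Set side by side, the two channels are about the same in the mean share of their change in bond order that the three forming and breaking bonds have made and the synchronicity, all at the transition state.

Now the energies need a convention: the level is B3LYP-D3/TZVP in the gas phase and the energies are given in electronic energy, unless something else is named; a barrier is counted from the reactant as the data set optimised it on its own. The energies are the RGD1 data set's own, at B3LYP-D3/TZVP; the set assigned each saddle point to its reaction with a trained classifier and reports no path followed from any of them at a DFT level; bond orders and charges are ours, at B3LYP-D3(BJ)/def2-SVP on the data set's geometries. For the two product sides, the reaction energy in electronic energy at B3LYP-D3/TZVP in the gas phase (between the molecules of the two sides, each as the data set optimised it on its own) on channel 1, 16.5 kcal/mol, is lower than that on channel 2, 20.3 kcal/mol.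

The barriers come next. The computed result is that going from channel 1 to channel 2 raises the barrier in electronic energy at B3LYP-D3/TZVP in the gas phase (above the reactant as the data set optimised it on its own) by 20.1 kcal/mol, from 79.2 kcal/mol to 99.3 kcal/mol. As to the verdict, channel 1 has the lower barrier of the two channels told here.

What sets the two saddle points apart in geometry? The one breaking bond that both channels share is the place to look. On that bond, C4-O2 at the transition state of channel 2, 2.10 Å, is longer than that bond at the transition state of channel 1, 2.00 Å. Does the C4-O2 distance at the transition state go along with the barrier here?

In this pair the lower barrier in electronic energy at B3LYP-D3/TZVP in the gas phase goes with the shorter C4-O2 distance at the transition state.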